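Exam question: follow this reaction along its path from the reactant end to the product end, and state where its transition state lies and how high its barrier is.

At the reactant end of the path stands `FC(F)(F)[C:4]1=[N:6][C@@H:9](Oc2ccccc2)[CH2:7]1`. This molecule has a four-membered ring of one nitrogen and three carbons. Going round the ring, C4 is joined to N6, N6 to C9, C9 to C7, and C7 back to C4. The link between C4 and N6 is drawn double; the other three ring links are drawn single. C4 carries the trifluoromethyl group, C9 carries one hydrogen and the phenoxy group, and C7 is a methylene carbon.

The reaction as drawn is `FC(F)(F)[C:4]1=[N:6][C@@H:9](Oc2ccccc2)[CH2:7]1>>FC(F)(F)[C:4](/[N:6]=[CH:9]\Oc1ccccc1)=[CH2:7]`. As drawn, from left to right, this step is a four-electron ring opening of a 1-azetine.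

Reading the two sides against each other, C7-C9 breaks. C4-N6 drops to a single bond. C7-C4 rises to a double bond. N6-C9 rises to a double bond. The trifluoromethyl group remains on C4, the phenoxy group remains on C9, and the hydrogens on C7 and C9 remain where they are. On the drawn right-hand side, C7 and C9 are linked through C4 and N6 alone.

The level is B3LYP-D3(BJ)/def2-SVP in the gas phase and the energies are given in electronic energy, unless something else is named; a barrier is counted from the minimum at the reactant end of the path. Charges are IAO charges and bond orders are Wiberg bond orders in the IAO basis. Along the path the bonds change in one stage.

The bond to look at along the path is C7-C9, the one that breaks. 6% into the stretch of the path in which the bonds change, the electronic energy at B3LYP-D3(BJ)/def2-SVP in the gas phase stands at 16.4 kcal/mol above the minimum at the reactant end of the path; C7-C9 is 1.78 Å long (bond order 0.89).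

Where does the transition state lie? The transition state comes at 50% of the stretch of the path in which the bonds change. How far has the bond change come there? Judged by how far the bond change has come at the transition state, 49% (under 40% early, over 60% late), the transition state is central; the per cent of the stretch says where it lies on the way, which is another measure. How long is C7-C9 at that point? 50% into the stretch of the path in which the bonds change, the electronic energy at B3LYP-D3(BJ)/def2-SVP in the gas phase stands at 35.7 kcal/mol above the minimum at the reactant end of the path; C7-C9 is 2.15 Å long (bond order 0.51). At which point of the stretch is C7-C9 half changed? C7-C9 is half changed at 50% of the stretch of the path in which the bonds change.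

How high is the barrier? The climb comes out as a 35.7 kcal/mol barrier in electronic energy above the minimum at the reactant end of the path at B3LYP-D3(BJ)/def2-SVP in the gas phase. Beside it stands a 39.6 kcal/mol barrier in electronic energy above the minimum at the reactant end of the path at ωB97M-V/def2-TZVP//B3LYP-D3(BJ)/def2-SVP in the gas phase.

The atoms to look at now are again C7 and C9. 96% into the stretch of the path in which the bonds change, the electronic energy at B3LYP-D3(BJ)/def2-SVP in the gas phase stands at 14.7 kcal/mol above the minimum at the reactant end of the path; C7-C9 is 2.49 Å long (bond order 0.10). The point at 96% of that stretch is not the path's end: its energy stands 29.0 kcal/mol above the minimum at the product end of the path. The calculation gives a -14.3 kcal/mol reaction energy in electronic energy between the minima at the two ends of the path at B3LYP-D3(BJ)/def2-SVP in the gas phase.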